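Bonds first, and here is the whole step: `[Rh+2:5]<-1<-2<-3<-4([O:2]C(=[O:4])C(C)(C)C)(<-[cH]5[cH]4[cH]1[cH]2[cH-]35)<-[n:6]1c(-c2nccc[cH:1]2)ccnc1Cc1ccccc1>>[Rh+2:5]<-1<-2<-3<-4<-5([c:1]6cccnc6-c6[n:6]1c(ncc6)Cc1ccccc1)(<-[O:2]=C(C(C)(C)C)[OH:4])<-[cH]1[cH]2[cH]3[cH]4[cH-]15`. By the drawing, Rh5-C1 and H1-O4 form, and C1-H1 breaks. The neural network potential OrbMol v2 produced both geometries and energies. The ligands of Rh5 at the start include cyclopentadienyl and pivalate. N6 sits on the metal as well, a nitrogen of a pyrimidine ring that bears a benzyl group on the carbon between its two nitrogens and a pyridine ring on the carbon next to N6. C1 belongs to that pyridine ring, one atom along from the ring junction, and H1 sits on it. The pivalate holds Rh5 through O2, and O4 is its other oxygen. What happens here is a carbon-hydrogen cleavage at rhodium in which a bound carboxylate takes the hydrogen. The new Rh5-C1 bond closes a five-membered ring of Rh5, C1, two carbons and N6. In the end form, O2 sits on the metal as the carbonyl oxygen of a whole acid, and the cyclopentadienyl ring keeps its side-on hold throughout.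

Is C1 already near the metal before the hydrogen moves? At the start C1 touches Rh5, though the drawing shows no bond. Rh5-C1 moves from 2.49 Å through 2.22 Å at the saddle to 2.02 Å. How far has the hydrogen travelled at the saddle, and along what path? C1-H1 passes from 1.09 Å in the first minimum to 1.26 Å at the saddle. H1-O4 runs from 1.41 Å in the transition state to 0.98 Å in the second minimum. The angle C1-H1-O4 measures 167° at the transition state. Does O2 stay on Rh5 while O4 takes the hydrogen? In the first minimum Rh5-O2 is 2.01 Å, at the transition state 2.05 Å, in the second minimum 2.12 Å. At the transition state the angle O2-Rh5-C1 comes to 101°. What bite does the new ring take at the metal? At the saddle point the angle N6-Rh5-C1 is 77°, in the second minimum 79°.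

How tall is the climb, and where does the step land? OrbMol v2 approximates ωB97M-V/def2-TZVPD; a small network taught at this level on similar steps corrected the electronic energies. The whole holds one positive charge overall, and no counterion was included. Barriers start from the starting form, as gas-phase electronic energy. The path crosses a saddle point 3.7 kcal/mol above the start. The barrier comes from one initial conformer. The barrier counts from the form with a free carboxylate arm, not from the chelate. The step ends 19.1 kcal/mol below its start. That end form sits behind a return barrier of 22.8 kcal/mol. The electronic energies contain no zero-point energy, while a hydrogen moves in this step.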